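`N#CC[N:8]=[N+:2]=[N-:7].C1CC1[C:6]#[CH:9]`

Two bonds have to be made in this step, N8-C9 and N7-C6, and as drawn no bond breaks. The azide `N#CC[N:8]=[N+:2]=[N-:7]` carries a cyanomethyl group on N8, with N2 in the middle of the three-nitrogen chain and N7 at its free end. The alkyne `C1CC1[C:6]#[CH:9]` has a cyclopropyl group on C6, while C9 bears only a hydrogen. When N8-C9 and N7-C6 form, the five labelled atoms become the ring of `N#CC[n:8]1[n:2][n:7][c:6](C2CC2)[cH:9]1`, in which the cyclopropyl group stands on the carbon next to N7 and the cyanomethyl group on the nitrogen next to C9. In the drawn structures the triple bond C9-C6 of the alkyne ends as a ring bond of the triazole.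

The saddle point and the minima on both sides of it were optimised at B3LYP-D3(BJ)/def2-SVP; every other level discussed below is a single point on those geometries. The case therefore allows a narrow set of questions. How high is the barrier at the geometry's own level? What does each of the other levels give for the same stationary points? By how much does each differ from the starting value, and in which direction?

On the convention, what follows is electronic energy at B3LYP-D3(BJ)/def2-SVP in the gas phase wherever nothing else is named, with each barrier counted from the separated molecules. For the cycloaddition the geometry's own level yields a barrier in electronic energy above the separated molecules at B3LYP-D3(BJ)/def2-SVP in the gas phase that comes to 13.9 kcal/mol. Keeping the basis set and exchanging the functional, one obtains a barrier in electronic energy above the separated molecules at PBE0-D3(BJ)/def2-SVP//B3LYP-D3(BJ)/def2-SVP in the gas phase that comes to 13.8 kcal/mol. The next two levels share a functional, and the calculation with the first of them has a barrier in electronic energy above the separated molecules at M06-2X/6-31G(d)//B3LYP-D3(BJ)/def2-SVP in the gas phase that comes to 17.9 kcal/mol. With the second of them there is a barrier in electronic energy above the separated molecules at M06-2X/def2-TZVP//B3LYP-D3(BJ)/def2-SVP in the gas phase that comes to 22.2 kcal/mol. The two range-separated levels complete the set, beginning with a barrier in electronic energy above the separated molecules at ωB97X-D/6-311+G(d,p)//B3LYP-D3(BJ)/def2-SVP in the gas phase that comes to 19.3 kcal/mol. The remaining entry is a barrier in electronic energy above the separated molecules at ωB97M-V/def2-TZVP//B3LYP-D3(BJ)/def2-SVP in the gas phase that comes to 19.4 kcal/mol.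

The reaction energies are a separate matter. Ring formation is computed with a -75.1 kcal/mol reaction energy in electronic energy between the separate, relaxed molecules of the two sides at B3LYP-D3(BJ)/def2-SVP in the gas phase. In the order used above, the single points provide a -84.6 kcal/mol reaction energy in electronic energy between the separate, relaxed molecules of the two sides at PBE0-D3(BJ)/def2-SVP//B3LYP-D3(BJ)/def2-SVP in the gas phase. Then come a -79.8 kcal/mol reaction energy in electronic energy between the separate, relaxed molecules of the two sides at M06-2X/6-31G(d)//B3LYP-D3(BJ)/def2-SVP in the gas phase and a -71.2 kcal/mol reaction energy in electronic energy between the separate, relaxed molecules of the two sides at M06-2X/def2-TZVP//B3LYP-D3(BJ)/def2-SVP in the gas phase. The list closes with a -75.3 kcal/mol reaction energy in electronic energy between the separate, relaxed molecules of the two sides at ωB97X-D/6-311+G(d,p)//B3LYP-D3(BJ)/def2-SVP in the gas phase and a -74.4 kcal/mol reaction energy in electronic energy between the separate, relaxed molecules of the two sides at ωB97M-V/def2-TZVP//B3LYP-D3(BJ)/def2-SVP in the gas phase.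

What remains is the difference of each barrier from that of the geometry's own level, taken in the same order. In electronic energy in the gas phase, the change from B3LYP-D3(BJ)/def2-SVP to PBE0-D3(BJ)/def2-SVP//B3LYP-D3(BJ)/def2-SVP moves the barrier, counted from the separated molecules, by 0.0 kcal/mol, which counts as about the same. In electronic energy in the gas phase, the change from B3LYP-D3(BJ)/def2-SVP to M06-2X/6-31G(d)//B3LYP-D3(BJ)/def2-SVP raises the barrier, counted from the separated molecules, by 4.0 kcal/mol. In electronic energy in the gas phase, the change from B3LYP-D3(BJ)/def2-SVP to M06-2X/def2-TZVP//B3LYP-D3(BJ)/def2-SVP raises the barrier, counted from the separated molecules, by 8.4 kcal/mol. In electronic energy in the gas phase, the change from B3LYP-D3(BJ)/def2-SVP to ωB97X-D/6-311+G(d,p)//B3LYP-D3(BJ)/def2-SVP raises the barrier, counted from the separated molecules, by 5.5 kcal/mol. In electronic energy in the gas phase, the change from B3LYP-D3(BJ)/def2-SVP to ωB97M-V/def2-TZVP//B3LYP-D3(BJ)/def2-SVP raises the barrier, counted from the separated molecules, by 5.5 kcal/mol.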